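Take the ether `[CH2:1]=[CH:5][CH2:12][O:11][c:10]1[cH:3][cH:4][c:2](OC(C)C)[cH:8][cH:6]1`: one benzene ring with two oxygen groups on opposite ring carbons, an allyl ether on one and an isopropyl ether on the other. With labels, `CC(C)Oc1cc[c:10]([O:11][CH2:12][CH:5]=[CH2:1])[cH:6][cH:8]1` has O11 on the ring carbon C10. O11 carries the methylene carbon C12, C12 is joined to the middle allyl carbon C5, and C5 is double-bonded to the terminal carbon C1. Next to C10 sits C6, a ring carbon with only a hydrogen on it, and beside C6 stands C8, which also bears just a hydrogen. The isopropoxy group stands on C2, the ring carbon beside C8 and opposite C10.

What has to happen can be read off the reaction as drawn, `CC(C)Oc1cc[c:10]([O:11][CH2:12][CH:5]=[CH2:1])[cH:6][cH:8]1>>CC(C)OC1=[CH:8][C@H:6]([CH2:1][CH:5]=[CH2:12])[C:10](=[O:11])C=C1`. The allyl unit moves from oxygen to ring carbon: C6-C1 forms and O11-C12 breaks. C10-O11 rises to a double bond, C12-C5 rises to a double bond, and C5-C1 drops to a single bond. In the ring, C6-C10 and C6-C8 each drop to a single bond. The product `[CH2:12]=[CH:5][CH2:1][C@H:6]1[CH:8]=[C:2](OC(C)C)[CH:4]=[CH:3][C:10]1=[O:11]` is a ring ketone with the allyl chain on C6 and the isopropoxy group still on the ring.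

Both paths make and break these same bonds and reach this same product. They go by two names. On the boat path the six atoms of the ring in which bonds form and break, C1, C5, C12, O11, C10 and C6, lie at the saddle point roughly as in the boat form of cyclohexane; on the chair path they lie roughly as in its chair form.

From the structures one would expect the chair to keep the two ends of the allyl unit and the two ring carbons staggered. The forecaster reasoned that a boat would set C5 over C10 in a repulsive eclipsed arrangement. The forecaster argued that the flat ring would tie down C10 and C6, so that the chair could not relax all the way and the two transition states should come closer in energy. The forecaster expected that the chair path would have the lower barrier, and it guessed how wide the gap would be.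

What follows is electronic energy at ωB97M-V/def2-TZVP on geometries from B3LYP-D3(BJ)/def2-SVP in the gas phase, with each barrier counted from the reactant at its lowest located minimum, wherever nothing else is named. On the order of the two barriers, the blind forecast that the chair path would have the lower barrier holds: the barrier in electronic energy above the reactant at its lowest located minimum at ωB97M-V/def2-TZVP//B3LYP-D3(BJ)/def2-SVP in the gas phase on the chair path, 38.9 kcal/mol, is lower than that on the boat path, 44.0 kcal/mol. The blind forecast of 3.0 kcal/mol for the gap by which the chair path would lie below the other, both barriers taken in electronic energy above the reactant at its lowest located minimum at ωB97M-V/def2-TZVP//B3LYP-D3(BJ)/def2-SVP in the gas phase, came out 2.1 kcal/mol too small.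

With both barriers in hand, the chair path is favoured over the boat path, of the paths computed, and the barrier in electronic energy above the reactant at its lowest located minimum at ωB97M-V/def2-TZVP//B3LYP-D3(BJ)/def2-SVP in the gas phase of the chair path lies 5.1 kcal/mol below that of the boat path. A second pair of barriers sits beside these: the barrier in electronic energy above the reactant at its lowest located minimum at B3LYP-D3(BJ)/def2-SVP in the gas phase on the boat path, 36.5 kcal/mol, is higher than that on the chair path, 32.9 kcal/mol. How do the two paths end up in energy? The reaction energy in electronic energy between the reactant and the product, each at its lowest located minimum at ωB97M-V/def2-TZVP//B3LYP-D3(BJ)/def2-SVP in the gas phase on the boat path, 6.1 kcal/mol, and that on the chair path, 6.1 kcal/mol, are about the same.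

Now the saddle points themselves. By bond order is meant the Wiberg bond order in the IAO basis, at B3LYP-D3(BJ)/def2-SVP. Start with the boat path, which has 2.31 Å for C6-C1 and 2.22 Å for O11-C12 at the boat transition state. In bond order, C6-C1 stands at 34% of its change in bond order, while O11-C12 stands at 75% of its change in bond order. O11-C12 is further along than C6-C1 at the boat transition state.

The chair path has 2.22 Å for C6-C1 and 2.13 Å for O11-C12 at the chair transition state. On the same measure, C6-C1 stands at 38% of its change in bond order, while O11-C12 stands at 70% of its change in bond order. O11-C12 is further along than C6-C1 at the chair transition state. For where each saddle point stands along its path, the transition state is central in both paths.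

Set the breaking bond of the two paths side by side: O11-C12 at the boat transition state, 2.22 Å, is longer than that bond at the chair transition state, 2.13 Å. For the forming bond, the share of its change in bond order that C6-C1 has made at the boat transition state, 34%, and that at the chair transition state, 38%, are about the same.

And the C6-C1 distance at the transition state: does it go along with the barrier?

In this pair the lower barrier in electronic energy above the reactant at its lowest located minimum at ωB97M-V/def2-TZVP//B3LYP-D3(BJ)/def2-SVP in the gas phase goes with the shorter C6-C1 distance at the transition state.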